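The reaction as drawn, `CC(N)(C[CH2:5][CH2:9][NH2:8])[C:2](O)=[O:3]>>CC1(N)C[CH2:5][C:2]1(O)[OH:3].[NH:8]=[CH2:9]`, asks for C5-C2 and O3-H8 to be made and for C9-C5 and N8-H8 to be broken. The class of this step gathers steps that start from one molecule, drawn from a public data set and recomputed at one level, in each of which, as here, a carbon-carbon bond forms, a hydrogen-oxygen bond forms, a carbon-carbon bond breaks, a hydrogen-nitrogen bond breaks, a carbon-nitrogen single bond becomes a double bond and a carbon-oxygen double bond becomes a single bond. The sorting looks at the changing bonds and at which of them share an atom, at nothing beyond in the molecule; the members hold up to 10 non-hydrogen atoms.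

The single reactant, `CC(N)(C[CH2:5][CH2:9][NH2:8])[C:2](=[O:3])O`, is an amino acid whose acid group stands on a quaternary carbon. That carbon bears a methyl group, an amino group, the carboxyl carbon C2 and a chain of three methylene carbons ending in a primary amino group. C2 carries a hydroxyl group and the doubly bonded O3. Counted from the quaternary carbon, the chain runs through an unlabelled methylene, then C5, then C9, and ends at N8, which holds H8 and a second hydrogen. No atom carries a formal charge as drawn.

C5 exchanges C9 for C2 as a bonding partner, and H8 exchanges N8 for O3. C9-N8 rises to a double bond and C2-O3 drops to a single bond. At the saddle point the reacting atoms C2, O3, H8, N8, C9 and C5 form a ring of six atoms.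

Two molecules stand on the product side. In `CC1(N)C[CH2:5][C:2]1(O)[OH:3]` the new feature is a cyclobutane ring of four carbons, closed by C5-C2 through the unlabelled methylene and the quaternary carbon, and C2 now bears two hydroxyl groups, one of them made of O3 and H8. The other product, `[CH2:9]=[NH:8]`, is methanimine, with C9 as its methylene end and N8 bearing one hydrogen.

One level throughout, B3LYP-D3(BJ)/def2-SVP, geometries and harmonic frequencies included; 298.15 K, an ideal gas at 1 atm; in this class one molecule passes through the saddle point; each barrier is taken from the minimum at the reactant end of the path. Zero-point energy, thermal enthalpy and entropy all change on the way up; the first two changes, and minus the temperature times the third, make the electronic barrier a free energy of activation. This step's barrier: 80.1 kcal/mol in electronic energy, 76.2 kcal/mol in free energy; the correction is -3.9 kcal/mol. -2.5 kcal/mol is the median correction over 53 of the class's steps, and -3.8 kcal/mol to -1.2 kcal/mol holds four in five of them; the step told here lies under that range. A margin of 1.3 kcal/mol around the electronic barrier less 2.5 kcal/mol took in at least four in five of these steps: keep it for a further step. Here: 77.6 kcal/mol with the median correction, 76.2 kcal/mol by the calculation: 1.4 kcal/mol apart, outside the margin.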